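Let us begin with what the forecaster could see, and what not. It could see the structures and the bonds that change. The calculation's numbers stayed hidden from it. Start where it started, with the step as drawn: `CC(=O)/[CH:1]=[CH:3]/[CH:5]=[CH2:6].CC/[CH:9]=[N:8]/C>>CC[C@H:9]1[C@H:1](C(C)=O)[CH:3]=[CH:5][CH2:6][N:8]1C`. The step drawn here, read from left to right, is a hetero-Diels-Alder reaction of a diene with a heterodienophile. Partner A is `[CH2:6]=[CH:5]/[CH:3]=[CH:1]/C(C)=O`, which bears C1, C3, C5 and C6, and partner B is `CC/[CH:9]=[N:8]/C`, which bears N8 and C9.

What can you read off the drawing? C1 carries the acetyl group, C9 carries the ethyl group, and N8 carries a methyl group. C1-C9 forms and C6-N8 forms, and these two new bonds close a six-membered ring that contains N8. Inside that ring C3-C5 rises to a double bond, while C1-C3, C5-C6 and C9-N8 each drop to a single bond.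

Now, how did the forecaster reason from there? The forecaster reasoned that the acetyl group on C1 would drain electron density most strongly from the remote end, C6. It reasoned that the lone pair would make N8 the nucleophilic end of partner B. The forecaster expected C6-N8 to be the well-developed bond at the transition state. C1-C9 was expected to stay long, since both of its carbons should be somewhat electron-poor. The forecaster assumed that the two partners would be poorly matched electronically, and it reasoned that the barrier would pay for that mismatch. The forecaster concluded that one bond well on its way and one lagging would make a central transition state.

Now to the calculation, and to the climb. What follows is electronic energy at ωB97M-V/def2-TZVP on geometries from B3LYP-D3(BJ)/def2-SVP in the gas phase, with each barrier counted from the separated molecules, wherever nothing else is named. One figure from the calculation is a barrier of 13.4 kcal/mol at B3LYP-D3(BJ)/def2-SVP in the gas phase, in electronic energy, above the separated molecules. What goes into that figure? The 20.3 kcal/mol of electronic energy to distort partner A, the 5.6 kcal/mol of electronic energy to distort partner B and the electronic interaction energy of -12.5 kcal/mol between them add up to the barrier of 13.4 kcal/mol in electronic energy above the separated molecules at B3LYP-D3(BJ)/def2-SVP in the gas phase. The electronic distortion energy of partner B at B3LYP-D3(BJ)/def2-SVP in the gas phase, 5.6 kcal/mol, is smaller than that of partner A, 20.3 kcal/mol. The main figure for the climb comes out as a barrier of 19.3 kcal/mol at ωB97M-V/def2-TZVP//B3LYP-D3(BJ)/def2-SVP in the gas phase, in electronic energy, above the separated molecules. The blind forecast of 30.0 kcal/mol for the barrier in electronic energy above the separated molecules at ωB97M-V/def2-TZVP//B3LYP-D3(BJ)/def2-SVP in the gas phase turned out 10.7 kcal/mol too high. And the whole step? The calculation puts it at a -29.6 kcal/mol reaction energy at ωB97M-V/def2-TZVP//B3LYP-D3(BJ)/def2-SVP in the gas phase, in electronic energy, between the separate, relaxed molecules of the two sides.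

How many stages does the path have? The path runs in one stage. The saddle point is exo, with the acetyl carbonyl group s-trans to the C1-C3 double bond, and its reacting atoms form a ring of six atoms. The optimised structure has a single imaginary frequency of 471i cm-1. Look at the motion in that mode: C6-N8 makes up 94% of the stretching of the two forming bonds in the imaginary mode, and C1-C9 makes up 6% of the stretching of the two forming bonds in the imaginary mode.

Next, the two forming bonds, one at a time. The saddle point has C1-C9 measuring 2.65 Å at the transition state. The forecast of 2.55 Å for C1-C9 turned out 0.10 Å too short, which counts as a hit. Its partner bond shows C6-N8 measuring 1.89 Å. The forecast of 2.00 Å for C6-N8 turned out 0.11 Å too long, which counts as a hit. For scale, the finished ring holds C1-C9 measuring 1.55 Å at the product end of the path and C6-N8 measuring 1.46 Å.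

One definition: by bond order is meant the Wiberg bond order in the IAO basis, by charge the IAO charge, at B3LYP-D3(BJ)/def2-SVP. What about charge between the partners? Partner B has given up 0.17 e of charge at the transition state, and partner A has taken up 0.17 e of charge at the transition state. And how far have the two bonds come? In the computed structure you find C1-C9 with a bond order of 0.16 at the transition state and C6-N8 with a bond order of 0.51. C1-C9 stands at 16% of its change in bond order, and C6-N8 stands at 50% of its change in bond order. The pair shows a synchronicity of 0.49 at the transition state. The two forming bonds have made 33% of their change in bond order on average at the transition state. The blind forecast that the transition state would be central does not hold: the transition state is early.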